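The methoxycarbonyloxy member: `COC(=O)O[C:8]1=[CH:1][C@H:9](c2ccccc2)[N:5]=[N:2][CH2:3]1>>COC(=O)O[C:8](/[CH:1]=[CH:9]\c1ccccc1)=[CH2:3].[N:5]#[N:2]`

The trifluoromethyl member: `FC(F)(F)[C:8]1=[CH:1][C@@H:9](c2ccccc2)[N:5]=[N:2][CH2:3]1>>FC(F)(F)[C:8](/[CH:1]=[CH:9]\c1ccccc1)=[CH2:3].[N:5]#[N:2]`

One class holds both reactions shown: taken from left to right as drawn, either one is a retro-Diels-Alder loss of dinitrogen from a 3,6-dihydropyridazine to a diene.

The single change between the two structures is the group on C8: the methoxycarbonyloxy member carries a methoxycarbonyloxy group there, joined through an oxygen atom, and the trifluoromethyl member carries a trifluoromethyl group, joined through its carbon. On the left-hand side of each reaction stands one molecule, a six-membered ring running through C8, C1, C9, N5, N2 and C3 and closed by the bond from C3 back to C8. C8 and C1 share a double bond, as do N5 and N2; C9 bears the phenyl group, and C3 is a methylene carbon. On the right-hand side stand two molecules: an open chain running from C3 through C8 and C1 to C9, and dinitrogen. Two bonds break, C9-N5 and C3-N2. C9-C1 rises to a double bond, and C8-C3 rises to a double bond. C1-C8 drops to a single bond. N2-N5 rises to a triple bond. The changed group sits on C8 on both sides. On the left-hand side C8 is a ring atom next to C3, which holds the breaking C3-N2 bond. On the right-hand side C8 is an inner carbon of the chain, between the methylene end C3 and C1.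

Two reaction energies within 1.0 kcal/mol of each other are too close to call; otherwise the more negative one is named as the lower; the same structures, those optimised at B3LYP-D3(BJ)/def2-SVP, are used at both levels; what is compared throughout is the electronic reaction energy in the gas phase; either member's reaction energy is a difference between the separate, relaxed molecules of the two sides: right-hand side less left-hand side.

Taken at B3LYP-D3(BJ)/def2-SVP, the reaction energy is -32.3 kcal/mol in the methoxycarbonyloxy member's case and -30.5 kcal/mol in the trifluoromethyl member's; the two differ by 1.8 kcal/mol, with the methoxycarbonyloxy member the lower.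

The methoxycarbonyloxy member's reaction energy at ωB97M-V/def2-TZVP amounts to -36.2 kcal/mol, the trifluoromethyl member's to -35.6 kcal/mol: too close to call, the difference being 0.6 kcal/mol.

Subtracting the methoxycarbonyloxy member's reaction energy from the trifluoromethyl member's gives the energy of a formal exchange: the trifluoromethyl member's reaction forwards, the methoxycarbonyloxy member's backwards.

On going from B3LYP-D3(BJ)/def2-SVP to ωB97M-V/def2-TZVP the reaction energy of the methoxycarbonyloxy member shifts by -3.9 kcal/mol, the one of the trifluoromethyl member by -5.1 kcal/mol: the difference goes from +1.8 kcal/mol to +0.6 kcal/mol, a change of 1.2 kcal/mol.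

From 253 reactions of this class 315 pairs were formed and counted: this change of level shifts a reaction energy by 4.5 kcal/mol and the difference within a pair by 0.5 kcal/mol, median sizes; in eight pairs out of ten the difference changes by at most 1.2 kcal/mol; ranking is possible at B3LYP-D3(BJ)/def2-SVP for 240 pairs: at ωB97M-V/def2-TZVP the ranking comes out the same in 201, opposite in none, too close to call in 39; this pair was itself counted for the class.

Looking ahead to the next pair of this class, take the difference as it stands at B3LYP-D3(BJ)/def2-SVP and use that value at ωB97M-V/def2-TZVP: eight pairs out of ten stay within 1.2 kcal/mol; the ranking is kept in 201 of 240 ranked pairs; for a single reaction energy the median shift is 4.5 kcal/mol: at least twice a difference's 0.5 kcal/mol; the counts compare one setting with the other and give no verdict on either level.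

For this pair the rule is off by 1.2 kcal/mol, a miss within the 1.2 kcal/mol that covers eight pairs in ten; the ranking that can be given at B3LYP-D3(BJ)/def2-SVP, with the methoxycarbonyloxy member lower, is too close to call at ωB97M-V/def2-TZVP.

How often such an estimate holds was counted on some computed cases of the class; for further cases it may hold less often.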